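`[CH:2]#[N+:7][O-:4].O=C1C=CC(=O)N1C[CH:1]=[CH2:3]>>O=C1C=CC(=O)N1C[C@@H:1]1[O:4][N:7]=[CH:2][CH2:3]1`

`Cl[C:2]#[N+:7][O-:4].O=C1C=CC(=O)N1C[CH:1]=[CH2:3]>>O=C1C=CC(=O)N1C[C@@H:1]1[O:4][N:7]=[C:2](Cl)[CH2:3]1`

The pair shown is made of two reactions of a single class: from left to right as drawn, a 1,3-dipolar cycloaddition of a nitrile oxide to an alkene each time.

Both the hydrogen member and the chloro member start from the same alkene partner: a five-membered cyclic imide whose ring nitrogen carries a methylene group, which in turn carries the terminal alkene C1=C3. Beside it on the left-hand side of each reaction stands a separate nitrile oxide, the open chain C2, N7, O4, drawn with a triple bond between C2 and N7, a positive formal charge on N7 and a negative formal charge on O4. The right-hand side of each reaction holds one molecule, with a five-membered ring running C1, O4, N7, C2, C3. Two new bonds close this ring: C2-C3 forms and O4-C1 forms. C3-C1 drops to a single bond, and C2-N7 is drawn as a double bond in place of the triple bond. The two formal charges are gone. The one group that changes is the group on C2: a hydrogen atom in the hydrogen member, a chlorine atom in the chloro member. On the left-hand side it stands on the nitrile oxide carbon; on the right-hand side it stands on the same atom, now a ring carbon between N7 and C3. On each side, then, the group sits directly on an atom whose bonds change.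

The structures of reactants and products were optimised once, at B3LYP-D3(BJ)/def2-SVP, and both levels use them; neither the kind of energy nor the medium changes: each number is an electronic reaction energy in the gas phase; a difference of 1.0 kcal/mol or less is too close to call; above that, the lower reaction energy is the more negative or less positive one; right-hand side less left-hand side, taken between the separate, relaxed molecules of the two sides: that is either member's reaction energy. The hydrogen member has a reaction energy of -40.8 kcal/mol at B3LYP/def2-SVP, the chloro member one of -50.1 kcal/mol; the difference comes to 9.3 kcal/mol, and the lower value belongs to the chloro member. For the reaction energy at B3LYP-D3(BJ)/def2-SVP the calculation returns -46.6 kcal/mol for the hydrogen member and -57.6 kcal/mol for the chloro member: a difference of 11.0 kcal/mol, and the chloro member lies lower. The difference, the chloro member's reaction energy less the hydrogen member's, is itself a reaction energy: that of a formal exchange, the chloro member's reaction run forwards and the hydrogen member's run backwards. Between B3LYP/def2-SVP and B3LYP-D3(BJ)/def2-SVP the shifts in reaction energy are -5.8 kcal/mol for the hydrogen member, -7.5 kcal/mol for the chloro member; that takes the difference from -9.3 kcal/mol to -11.0 kcal/mol: a change of 1.7 kcal/mol. The count for this class covers 865 pairs built from 961 reactions: a pair's difference changes by a median of 0.6 kcal/mol, against 7.4 kcal/mol for a reaction energy alone, both as sizes; in eight pairs out of ten the change is 1.3 kcal/mol or less; a lower member can be named at B3LYP/def2-SVP in 597 pairs: at B3LYP-D3(BJ)/def2-SVP the same member is lower in 528, the other in 8, and the call is too close in 61; that count includes this pair. For one more pair from the class, estimate the difference at B3LYP-D3(BJ)/def2-SVP by the one at B3LYP/def2-SVP; eight times out of ten the two lie within 1.3 kcal/mol; of the 597 ranked pairs the ranking survives in 528; single reaction energies are shifted at least twice as much, 7.4 kcal/mol against 0.6 kcal/mol in the median; the accuracy of either level is not what these counts test. This pair: a change of 1.7 kcal/mol in the difference, outside the 1.3 kcal/mol that covers eight pairs in ten; at B3LYP/def2-SVP as at B3LYP-D3(BJ)/def2-SVP, the lower reaction energy belongs to the chloro member.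

How often such an estimate holds was counted on some computed cases of the class; for further cases it may hold less often.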